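`CC/[C:8](=[CH:3]\C)[O:6][B:4](C)C.[CH2:1]=[O:2]>>CC[C:8]([C@H:3](C)[CH2:1][O:2][B:4](C)C)=[O:6]`

`C/[CH:3]=[C:8](\C)[O:6][B:4](C)C.[CH2:1]=[O:2]>>C[C@H:3]([C:8](C)=[O:6])[CH2:1][O:2][B:4](C)C`

The pair shown is made of two reactions of a single class: each time, from left to right as drawn, an aldol addition of a boron enolate to an aldehyde over a ring of six in which boron passes from the enolate's oxygen to the aldehyde's.

Both reactions have the same aldehyde, formaldehyde, with C1 double-bonded to O2, and the same boron atom B4 with its two methyl groups. The left-hand side of each holds two molecules: formaldehyde and a boron enolate. In the enolate, C3 carries a methyl group and is double-bonded to C8, and C8 is bonded to O6, which is bonded to B4. The right-hand side of each holds one molecule, a ketone, whose chain runs from C8 through C3 and C1 to O2 and on to B4. Two bonds are new on the right-hand side: C3-C1 forms, joining the two molecules, and B4-O2 forms. The O6-B4 bond breaks. C8-O6 rises to a double bond. C3-C8 drops to a single bond, and O2-C1 drops to a single bond. The one group that changes is the one on C8: the ethyl member carries an ethyl group there, and the methyl member carries a methyl group. On both sides of each reaction this group sits directly on C8, an atom whose bonds change.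

Either member's reaction energy is a difference between the separate, relaxed molecules of the two sides: right-hand side less left-hand side; reactants and products keep their gas-phase structures, and the solvent model is applied to these in a single-point calculation; lower means more negative or less positive, and a lower member is named only where the two differ by more than 1.0 kcal/mol; only the medium changes; the reaction energies stay electronic and at B3LYP-D3(BJ)/def2-SVP.

The ethyl member's reaction energy in the gas phase amounts to -37.0 kcal/mol, the methyl member's to -35.9 kcal/mol; the ethyl member's reaction energy is the lower of the two, by 1.1 kcal/mol.

For the reaction energy in a conductor-like polarizable continuum model of acetonitrile the calculation returns -36.2 kcal/mol for the ethyl member and -35.4 kcal/mol for the methyl member; the two differ by 0.8 kcal/mol: too close to call.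

The difference, the methyl member's reaction energy less the ethyl member's, is itself a reaction energy: that of a formal exchange, the methyl member's reaction run forwards and the ethyl member's run backwards.

On going from the gas phase to the conductor-like model of acetonitrile the reaction energy of the ethyl member shifts by +0.8 kcal/mol, the one of the methyl member by +0.5 kcal/mol; that takes the difference from +1.1 kcal/mol to +0.8 kcal/mol: a change of 0.3 kcal/mol.

In this class, where 43 pairs of 38 reactions are counted, signs aside, the median is 0.8 kcal/mol for a reaction energy's shift and 0.5 kcal/mol for a difference's change, and 1.0 kcal/mol bounds the change in eight pairs out of ten; 29 pairs can be ranked in the gas phase, and in the conductor-like model of acetonitrile the ranking is unchanged in 27, reversed in none and lost, as too close, in 2; this pair was itself counted for the class.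

For a pair of the class that was not counted, carry the difference in the gas phase over unchanged; eight times out of ten the difference in the conductor-like model of acetonitrile lies within 1.0 kcal/mol of that; the ranking is kept in 27 of 29 ranked pairs; for a single reaction energy the median shift is 0.8 kcal/mol: above a difference's 0.5 kcal/mol, yet under twice that; what is measured is the change of medium, not the error of the continuum model.

For this pair the rule is off by 0.3 kcal/mol, a miss within the 1.0 kcal/mol that covers eight pairs in ten; the ranking that can be given in the gas phase, with the ethyl member lower, is too close to call in the conductor-like model of acetonitrile.

How often such an estimate holds was counted on some computed cases of the class; for further cases it may hold less often.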